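`N[C:1]#[CH:6].[H]/[N:5]=[NH+:2]\[N-:3]O`

Two bonds have to be made: N3-C1 and N5-C6. Nothing breaks outright. C1-C6 drops to a double bond, and N2-N5 drops to a single bond.

I read the partners next. In `[CH:6]#[C:1]N`, C1 carries the amino group, and C6 is the end of the triple bond and holds one hydrogen. In `[H]/[N:5]=[NH+:2]\[N-:3]O`, the chain runs N5, N2, N3, and N3 carries the hydroxy group. The two ends of that chain have to reach the two carbons. I close the ring in the product `N[C:1]1=[CH:6][NH:5][NH:2][N:3]1O`: C1, C6, N5, N2 and N3, five atoms. At the saddle point the reacting atoms form a ring of five atoms too.

Now I pin down the structures. The saddle point and the minima on both sides were optimised at B3LYP-D3(BJ)/def2-SVP. Every other level is a single point on those geometries. I have two questions. What does a change of level do to the barrier of this step? And how high is the barrier at each level?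

I fix the convention now: energies are given in electronic energy at B3LYP-D3(BJ)/def2-SVP in the gas phase, unless something else is named, and a barrier is counted from the separated molecules.

I take the shifts before the barriers, one change of level at a time. In electronic energy in the gas phase, the change from B3LYP-D3(BJ)/def2-SVP to B3LYP/def2-SVP//B3LYP-D3(BJ)/def2-SVP raises the barrier, counted from the separated molecules, by 5.3 kcal/mol.

Now the second change of level. In electronic energy in the gas phase, the change from B3LYP-D3(BJ)/def2-SVP to ωB97M-V/def2-TZVP//B3LYP-D3(BJ)/def2-SVP raises the barrier, counted from the separated molecules, by 4.7 kcal/mol.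

Now I write down the barriers themselves, beginning with the geometry's own level and then taking the others in the same order. Keeping the structures of the saddle point and of the minima on both sides as B3LYP-D3(BJ)/def2-SVP gave them, the barrier in electronic energy above the separated molecules in the gas phase is 13.9 kcal/mol at B3LYP-D3(BJ)/def2-SVP, 19.2 kcal/mol at B3LYP/def2-SVP and 18.6 kcal/mol at ωB97M-V/def2-TZVP.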